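On the left of `COC(=O)[CH-:3][N+:2](=O)[O-].F[C:4](=[CH2:1])[CH:7]=[O:5]>>COC(=O)[C@H:3]([N+:2](=O)[O-])[CH2:1]/[C:4](F)=[CH:7]\[O-:5]`, C3 carries a nitro group through N2, a methyl ester group, one hydrogen and a formal negative charge. In the partner, C4 bears a fluorine, a double bond to the terminal methylene carbon C1, and the aldehyde group made up of C7 and O5. On the right, C3-C1 is the one new bond, C1-C4 drops to a single bond, C4-C7 rises to a double bond and C7-O5 drops to a single bond. The formal negative charge now stands on O5, and no bond is drawn as breaking.

The step drawn here, read from left to right, is a conjugate addition to an unsaturated carbonyl compound.

The forecaster reasoned that charge spread over the nitro and ester groups would make the anion soft and sluggish. The forecaster judged the aldehyde a very good activator of the alkene. The forecaster thought that the fluorine on C4 would make C1 more electrophilic. The forecaster concluded that the height of the barrier would depend on the distortion of the two partners and on the movement of charge. The forecaster argued that lost delocalization at C3 would partly offset the gain from the new carbon-carbon bond. The forecaster expected the reaction to release energy.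

How high is the saddle point? What follows is electronic energy at ωB97M-V/def2-TZVP on geometries from B3LYP-D3(BJ)/ma-def2-SVP (with p functions on hydrogen) in a conductor-like polarizable continuum model of dimethyl sulfoxide wherever nothing else is named, with each barrier counted from the separated molecules; the geometries were optimised in that medium too. The bare climb comes out as a 10.7 kcal/mol barrier in electronic energy above the separated molecules at ωB97M-V/def2-TZVP//B3LYP-D3(BJ)/ma-def2-SVP (with p functions on hydrogen) in a conductor-like polarizable continuum model of dimethyl sulfoxide. The blind forecast of 10.0 kcal/mol for the barrier in electronic energy above the separated molecules at ωB97M-V/def2-TZVP//B3LYP-D3(BJ)/ma-def2-SVP (with p functions on hydrogen) in a conductor-like polarizable continuum model of dimethyl sulfoxide came out 0.7 kcal/mol too low, which counts as a hit.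

That figure is only the first of several quotable barriers for one saddle point. Zero-point energy enters next, giving an 11.8 kcal/mol barrier in electronic energy with zero-point energy above the separated molecules at ωB97M-V/def2-TZVP//B3LYP-D3(BJ)/ma-def2-SVP (with p functions on hydrogen) in a conductor-like polarizable continuum model of dimethyl sulfoxide. Going from electronic energy to electronic energy with zero-point energy at B3LYP-D3(BJ)/ma-def2-SVP (with p functions on hydrogen) in a conductor-like polarizable continuum model of dimethyl sulfoxide raises the barrier, counted from the separated molecules, by 1.1 kcal/mol. Enthalpy comes after it, with an 11.6 kcal/mol barrier in enthalpy above the separated molecules at ωB97M-V/def2-TZVP//B3LYP-D3(BJ)/ma-def2-SVP (with p functions on hydrogen) in a conductor-like polarizable continuum model of dimethyl sulfoxide. Going from electronic energy to enthalpy at B3LYP-D3(BJ)/ma-def2-SVP (with p functions on hydrogen) in a conductor-like polarizable continuum model of dimethyl sulfoxide moves the barrier, counted from the separated molecules, by 0.9 kcal/mol, which counts as about the same.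

The free energy of activation is the difference in free energy between the saddle point and the reactants, the quantity that enters a rate constant. The harmonic treatment gives a 23.8 kcal/mol barrier in free energy (harmonic, 1 atm) above the separated molecules at ωB97M-V/def2-TZVP//B3LYP-D3(BJ)/ma-def2-SVP (with p functions on hydrogen) in a conductor-like polarizable continuum model of dimethyl sulfoxide. Going from electronic energy to free energy (harmonic, 1 atm) at B3LYP-D3(BJ)/ma-def2-SVP (with p functions on hydrogen) in a conductor-like polarizable continuum model of dimethyl sulfoxide raises the barrier, counted from the separated molecules, by 13.1 kcal/mol. The treatment of the low modes is the next choice, and it brings a 24.9 kcal/mol barrier in free energy (low modes after Grimme, 1 atm) above the separated molecules at ωB97M-V/def2-TZVP//B3LYP-D3(BJ)/ma-def2-SVP (with p functions on hydrogen) in a conductor-like polarizable continuum model of dimethyl sulfoxide. Going from electronic energy to free energy (low modes after Grimme, 1 atm) at B3LYP-D3(BJ)/ma-def2-SVP (with p functions on hydrogen) in a conductor-like polarizable continuum model of dimethyl sulfoxide raises the barrier, counted from the separated molecules, by 14.2 kcal/mol.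

The standard state is the remaining choice. With harmonic modes, the calculation has a 21.9 kcal/mol barrier in free energy (harmonic, 1 M) above the separated molecules at ωB97M-V/def2-TZVP//B3LYP-D3(BJ)/ma-def2-SVP (with p functions on hydrogen) in a conductor-like polarizable continuum model of dimethyl sulfoxide. Going from electronic energy to free energy (harmonic, 1 M) at B3LYP-D3(BJ)/ma-def2-SVP (with p functions on hydrogen) in a conductor-like polarizable continuum model of dimethyl sulfoxide raises the barrier, counted from the separated molecules, by 11.2 kcal/mol. With the low modes after Grimme, the same saddle point stands at a 23.0 kcal/mol barrier in free energy (low modes after Grimme, 1 M) above the separated molecules at ωB97M-V/def2-TZVP//B3LYP-D3(BJ)/ma-def2-SVP (with p functions on hydrogen) in a conductor-like polarizable continuum model of dimethyl sulfoxide. Going from electronic energy to free energy (low modes after Grimme, 1 M) at B3LYP-D3(BJ)/ma-def2-SVP (with p functions on hydrogen) in a conductor-like polarizable continuum model of dimethyl sulfoxide raises the barrier, counted from the separated molecules, by 12.3 kcal/mol.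

Where does the step lead? The path has a reaction energy in electronic energy between the minima at the two ends of the path at ωB97M-V/def2-TZVP//B3LYP-D3(BJ)/ma-def2-SVP (with p functions on hydrogen) in a conductor-like polarizable continuum model of dimethyl sulfoxide that comes to -3.3 kcal/mol. The geometry method gives a reaction energy in electronic energy between the minima at the two ends of the path at B3LYP-D3(BJ)/ma-def2-SVP (with p functions on hydrogen) in a conductor-like polarizable continuum model of dimethyl sulfoxide that comes to -1.0 kcal/mol. The step has a reaction energy in electronic energy between the separate, relaxed molecules of the two sides at ωB97M-V/def2-TZVP//B3LYP-D3(BJ)/ma-def2-SVP (with p functions on hydrogen) in a conductor-like polarizable continuum model of dimethyl sulfoxide that comes to -5.3 kcal/mol. The blind forecast of -8.0 kcal/mol for the reaction energy in electronic energy between the separate, relaxed molecules of the two sides at ωB97M-V/def2-TZVP//B3LYP-D3(BJ)/ma-def2-SVP (with p functions on hydrogen) in a conductor-like polarizable continuum model of dimethyl sulfoxide came out 2.7 kcal/mol too low.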